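Which groups sit on the reacting atoms can be read off the reaction as drawn: `C/[N:9]=[CH:4]/[CH:2]=[CH:1]\[O:5][C:3](=O)c1cc(F)cc(F)c1>>C[N:9](/[CH:4]=[CH:2]\[CH:1]=[O:5])[C:3](=O)c1cc(F)cc(F)c1`. As drawn, from left to right, this step is a 1,5-shift of an acyl group from oxygen to nitrogen.

What stands at the nitrogen end of the reactant? N9 bears a methyl group and is joined by a double bond to C4, an imine carbon with one hydrogen. From C4 an open chain continues through C2 and C1 to O5. C2 and C1 each carry one hydrogen as well, with a double bond between them.

What stands at the oxygen end? O5 links C1 to C3, and this end of the molecule is an enol ester. C3 carries a carbonyl oxygen and a phenyl ring with two fluorine atoms, each meta to the ring carbon bonded to C3. The methyl group, the carbonyl oxygen and the phenyl ring with its fluorines are the same on both sides of the arrow.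

Which single bonds at C3 change? N9-C3 forms and O5-C3 breaks. C3 exchanges O5 for N9 as its third neighbour.

What happens to the bonds of the chain between N9 and O5? N9-C4 drops to a single bond, C4-C2 rises to a double bond, C2-C1 drops to a single bond, and C1-O5 rises to a double bond.

What is new in the product? N9 is now an amide nitrogen bearing the methyl group, C4 and C3, and C1 is an aldehyde carbon, with O5 as its carbonyl oxygen.

The geometries come from B3LYP-D3(BJ)/def2-SVP; the barriers, electronic energies in the gas phase, count from the reactant at its lowest located minimum. This step's barrier reads 14.4 kcal/mol at M06-2X/def2-TZVP and 13.1 kcal/mol at ωB97M-V/def2-TZVP, a move by -1.3 kcal/mol. For that change the class's median is -0.8 kcal/mol over 96 steps computed alike; eight of ten lie between -1.8 kcal/mol and -0.5 kcal/mol; this step lies inside that span. For a next step of this class computed alike: add the class's median to the barrier at M06-2X/def2-TZVP and allow for 1.0 kcal/mol: in eight of ten or more of these steps the sum lay that near the barrier at ωB97M-V/def2-TZVP. On this step itself 14.4 kcal/mol with the median added gives 13.6 kcal/mol, 0.5 kcal/mol from the 13.1 kcal/mol at ωB97M-V/def2-TZVP: within that allowance; with nothing added the two barriers lie 1.3 kcal/mol apart; this step is one of the 96 steps counted.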